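`CC[C:6]1=[CH:1][CH2:5][C:8](=[O:7])[C@@H:9]1C>>CC/[C:6]([CH:1]=[CH2:5])=[CH:9]\C.[C-:8]#[O+:7]`

`COc1ccc([C:6]2=[CH:1][CH2:5][C:8](=[O:7])[C@@H:9]2C)cc1>>COc1ccc(/[C:6]([CH:1]=[CH2:5])=[CH:9]\C)cc1.[C-:8]#[O+:7]`

The two reactions shown share their class: either one, taken from left to right as drawn, is a cheletropic loss of carbon monoxide from a cyclic ketone to a diene.

Both the ethyl member and the 4-methoxyphenyl member have one molecule on the left-hand side: a five-membered ring of C5, C1, C6, C9 and C8, in which C8 is the ketone carbon carrying O7, C6 and C1 are joined by a double bond, and C9 carries a methyl group. The right-hand side of each holds two molecules: carbon monoxide, made up of C8 and O7, and an open-chain diene with the carbon chain C5, C1, C6, C9. Two bonds break, C5-C8 and C9-C8, and the ring is gone with them. C5-C1 rises to a double bond, and so does C6-C9, while C1-C6 drops to a single bond. C8-O7, drawn double on the left-hand side, is drawn triple on the right-hand side. The one group changed is the group on C6: ethyl in the ethyl member, 4-methoxyphenyl in the 4-methoxyphenyl member. It stands on C6 on both sides, and C6 is itself an atom whose bonds change, as one end of C1-C6 and of C6-C9. In the diene, C6 is an inner carbon of the chain. C6 has no bond to C8; on the left-hand side, C9 stands between them.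

The structures of reactants and products were optimised once, at B3LYP-D3(BJ)/def2-SVP, and both levels use them; lower means further towards the negative; at 1.0 kcal/mol or less apart, two reaction energies are too close to call; gas phase and electronic energy are common to the four reaction energies; either member's reaction energy is a difference between the separate, relaxed molecules of the two sides: right-hand side less left-hand side.

The ethyl member's reaction energy at B3LYP/def2-SVP amounts to 26.4 kcal/mol, the 4-methoxyphenyl member's to 27.5 kcal/mol, so that the ethyl member lies 1.1 kcal/mol lower.

The reaction energies at B3LYP-D3(BJ)/def2-SVP are 30.0 kcal/mol (the ethyl member) and 31.0 kcal/mol (the 4-methoxyphenyl member): too close to call, the difference being 1.0 kcal/mol.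

On paper, the 4-methoxyphenyl member's reaction forwards and the ethyl member's backwards add up to an exchange, whose energy is the 4-methoxyphenyl member's reaction energy less the ethyl member's.

The step from B3LYP/def2-SVP to B3LYP-D3(BJ)/def2-SVP changes the reaction energy of the ethyl member by +3.6 kcal/mol and that of the 4-methoxyphenyl member by +3.5 kcal/mol; the difference was +1.1 kcal/mol and becomes +1.0 kcal/mol: a change of 0.1 kcal/mol.

In this class, where 320 pairs of 264 reactions are counted, signs aside, the median is 3.9 kcal/mol for a reaction energy's shift and 0.2 kcal/mol for a difference's change, and 0.4 kcal/mol bounds the change in eight pairs out of ten; a lower member is named at B3LYP/def2-SVP in 192 pairs; at B3LYP-D3(BJ)/def2-SVP that member stays lower in 178, gives way in none, and the call is too close in 14; that count includes this pair.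

In the case of one more pair from this class, no correction is applied: the difference at B3LYP/def2-SVP is taken over at B3LYP-D3(BJ)/def2-SVP, and eight times out of ten that misses by 0.4 kcal/mol or less; the lower member stays the lower in 178 of 192 pairs that can be ranked; one reaction energy alone shifts by 3.9 kcal/mol in the median, at least double the 0.2 kcal/mol of a difference; the accuracy of either level is not what these counts test.

Held against that rule, this pair's difference changes by 0.1 kcal/mol, within the rule's 0.4 kcal/mol; at B3LYP/def2-SVP the lower reaction energy belongs to the ethyl member; at B3LYP-D3(BJ)/def2-SVP the call is too close.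

How often such an estimate holds was counted on some computed cases of the class; for further cases it may hold less often.

The reaction energies are better taken from ωB97M-V/def2-TZVP, which on the same geometries gives +25.8 kcal/mol for the ethyl member and +25.6 kcal/mol for the 4-methoxyphenyl member.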